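For the step `[N-:6]=[N+:4]=[O:9].C[Si](C)(C)[C:3]#[CH:7]>>C[Si](C)(C)[c:3]1[n:6][n:4][o:9][cH:7]1`, which bonds change, and how high is the barrier? At the saddle point the reacting atoms N6, N4, O9, C7 and C3 form a ring of five atoms. As drawn, from left to right, this step is a 1,3-dipolar cycloaddition of nitrous oxide to an alkyne. Nitrous oxide is drawn as an open chain of three atoms: N6 at one end with a formal negative charge, N4 in the middle with a formal positive charge, and O9 at the other end, with a double bond on each side of N4. The alkyne carries the triple bond C7-C3. C3 bears a trimethylsilyl group through its silicon atom, and C7 bears a hydrogen. Two bonds form: O9-C7 joins the oxygen end of the chain to the carbon with the hydrogen, and N6-C3 joins the nitrogen end to the carbon with the silyl group. The product is a ring without formal charges, closed by these two bonds: C7 now bears O9 and its hydrogen, and C3 bears N6 and the silyl group. Harmonic frequencies, geometries and energies all come from B3LYP-D3(BJ)/def2-SVP; ideal gases, 1 atm each, 298.15 K; both barriers are heights above the separated molecules; throughout this class two molecules meet at the saddle point. Three terms lead from the electronic barrier to the free energy of activation: zero-point energy, thermal enthalpy, and minus the temperature times the entropy, each as a change. In electronic energy the barrier is 21.1 kcal/mol, in free energy 31.7 kcal/mol: this step's correction comes to +10.6 kcal/mol. At the saddle point the two partners travel and tumble as one body; the free motion that is lost shows in the entropy term, +10.6 kcal/mol by itself. Four in five of 119 counted steps of the class show a correction from +10.5 kcal/mol to +12.3 kcal/mol, median +11.0 kcal/mol; this step's correction lies inside that range. On a further step of the class add 11.0 kcal/mol to the electronic barrier and keep a margin of 1.3 kcal/mol: that held in at least four of five counted steps. Applied here the rule yields 32.1 kcal/mol, the calculation 31.7 kcal/mol; that leaves 0.4 kcal/mol, which is inside the margin.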